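Start at the reactant end of the path, where every bond is still as drawn: `COC(=O)[C:3]1=[C:1](c2cc(F)cc(F)c2)[CH2:7][O:6][C:5](=O)[CH2:9]1>>COC(=O)[C:3]([C:1](c1cc(F)cc(F)c1)=[CH2:7])=[CH2:9].O=[C:5]=[O:6]`. The step drawn here, read from left to right, is a retro-hetero-Diels-Alder loss of carbon dioxide from a 3,6-dihydro-2-pyranone to a diene.

Walk round the reactant by its labels. The ring has six members, five carbons and one oxygen, in the sequence C3, C1, C7, O6, C5, C9 and back to C3. C3 and C1 are the two ends of the ring's one carbon-carbon double bond. C3 carries the methyl ester group, outside the ring, and C1 carries the difluorophenyl group, whose two fluorines both stand meta to the point of attachment. Neither C3 nor C1 has a hydrogen. C7 is a methylene group between C1 and O6. C9 is a methylene group between C3 and C5. C5 is a carbonyl carbon: it has a doubly bonded oxygen outside the ring and single bonds to O6 and C9.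

Now the changes, bond by bond. C9-C5 breaks: one methylene carbon comes off the carbonyl carbon. C7-O6 breaks: the other methylene carbon comes off the ring oxygen. These are the two bonds that break, and they are the two links between the carbon chain and the unit made of O6, C5 and the carbonyl oxygen. Nothing new connects: no pair of atoms unjoined in the reactant is joined in the products. The other four changes are changes of bond order. C9-C3 rises to a double bond, C1-C7 rises to a double bond, and C3-C1 drops to a single bond. O6-C5 rises to a double bond, and C5 ends up with two double bonds to oxygen: this is the carbon dioxide.

The four carbons C9, C3, C1 and C7 leave as the diene, with methylene ends at C9 and C7. The ester group stays on C3 and the difluorophenyl group stays on C1, so each sits on an inner carbon of the diene, and these two carbons are neighbours. As for what stands next to the two breaking bonds: C9 is attached to the ester-bearing C3, and C7 is attached to the aryl-bearing C1. Nothing changes inside the ester group or the difluorophenyl ring as drawn.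

At B3LYP-D3(BJ)/def2-SVP in the gas phase: electronic energies, counted from the minimum at the reactant end of the path; a bond's progress is the share made of its change in Wiberg bond order between the path's two ends. 43.0 kcal/mol is the barrier, -2.9 kcal/mol the reaction energy. At the saddle point C9-C5 measures 1.78 Å (bond order 0.59) and C7-O6 measures 2.16 Å (bond order 0.29). On the mean the two breaking bonds have come 54% of their way at the saddle point; the 409 steps of its class computed alike show a median of 53%, eight of ten between 50% and 56%: this step lies inside that span. These steps split at their median reaction energy, -0.4 kcal/mol: the half with the lower reaction energies has its saddle points at a median of 53%, the other half at 54%: within a point of each other: in this class the two halves do not part; this step is of the half with the lower reaction energies. Its class beside two others computed alike, in the order of their median reaction energies; each gives that median and the median of how far the bonds have come at the saddle points: an addition of a singlet carbene to an alkyne (a cyclopropene forms), 45 steps: -66.8 kcal/mol, 26%; a Claisen-type [3,3]-sigmatropic rearrangement of an allyl vinyl or allyl aryl ether, sulfide or amine, 2,117 steps: -16.3 kcal/mol, 44%; this step's class, 409 steps: -0.4 kcal/mol, 53%. Over the steps of this step's class the bond in C9-C5's place is the further along at the saddle point in 0 of every 100, the one in C7-O6's place in 100; in 0 the two are level or no call can be made; in this step C7-O6 is the further along. Eight of ten or more of the steps of this step's class keep within 3 points of its median; allow for as much on a next step of the class.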